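The step on the page is `Cl[C:5]([O:6][CH2:9][C:2]#[CH:8])=[CH2:4]>>Cl[C:5](=[O:6])[CH2:4][CH:8]=[C:2]=[CH2:9]`. The forecaster thought at once of one concerted shift of electrons around a ring of six atoms, with no intermediate on the way. It reasoned that no charges would separate along that route. The step drawn here, read from left to right, is a propargyl Claisen-type [3,3]-sigmatropic rearrangement to an allene.

The drawing is easy to read. On the left, C5 carries the chlorine, O6 and a double bond to the methylene end C4. O6 leads through the methylene C9 to C2, and C2 is triple-bonded to C8, which bears one hydrogen. On the right, the chlorine still sits on C5, C4 is joined to both C5 and C8, and C8, C2 and C9 make up the allene. C4-C8 forms and O6-C9 breaks. C5-O6 rises to a double bond and C4-C5 drops to a single bond.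

The forecaster judged that the chlorine on C5 should matter little to the barrier. It reasoned that the straight alkyne would have to bend toward the allene shape, and that this bending would make the step stiffer. The forecaster guessed a figure for the barrier from those thoughts. For the geometry, the forecaster pictured a transition state that would be coming apart on the ether side. It expected O6-C9 to be stretched beyond a normal length. It expected C4-C8 to be still long at that point. It reasoned that both bonds would stand near the middle of their changes, and that the transition state would be central.

Now the calculation. Unless something else is named, an energy here is an electronic energy at ωB97M-V/def2-TZVP on geometries from B3LYP-D3(BJ)/def2-SVP in the gas phase, and a barrier is counted from the minimum at the reactant end of the path. The climb from the starting ether comes out as a barrier in electronic energy above the minimum at the reactant end of the path at ωB97M-V/def2-TZVP//B3LYP-D3(BJ)/def2-SVP in the gas phase that comes to 24.8 kcal/mol. The blind forecast of 31.0 kcal/mol for the barrier in electronic energy above the minimum at the reactant end of the path at ωB97M-V/def2-TZVP//B3LYP-D3(BJ)/def2-SVP in the gas phase came out 6.2 kcal/mol too high. Across the step as a whole, the calculation has a -33.2 kcal/mol reaction energy in electronic energy between the minima at the two ends of the path at ωB97M-V/def2-TZVP//B3LYP-D3(BJ)/def2-SVP in the gas phase. The saddle point carries a single imaginary frequency of 513i cm-1, and the path has a single stage.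

Next come the two bonds that change outright. The ether bond runs from O6-C9 at 1.43 Å at the reactant end of the path to O6-C9 at 1.78 Å at the transition state. The forecast of 1.95 Å for O6-C9 came out 0.17 Å too long. Two values describe the new carbon-carbon bond: C4-C8 at 1.52 Å at the product end of the path and C4-C8 at 2.29 Å at the transition state. The forecast of 2.25 Å for C4-C8 came out 0.04 Å too short, which counts as a hit. In the motion across the saddle point, O6-C9 makes up 58% of the stretching of the two forming and breaking bonds in the imaginary mode, and C4-C8 makes up 42% of the stretching of the two forming and breaking bonds in the imaginary mode.

Charges are IAO charges and bond orders are Wiberg bond orders in the IAO basis, at B3LYP-D3(BJ)/def2-SVP. At the ether end, the charges run from O6 with a charge of -0.32 e at the reactant end of the path to O6 with a charge of -0.36 e at the transition state. Its carbon partner goes from C9 with a charge of -0.06 e at the reactant end of the path to C9 with a charge of -0.11 e at the transition state. Elsewhere in the ring, the optimised structure has a bond order of 1.37 for C5-O6 and a bond order of 1.33 for C9-C2. Beside these stand a bond order of 1.53 for C4-C5 and a bond order of 2.50 for C2-C8. That leaves the look of the saddle point. C4-C8 has made 29% of its change in bond order, and O6-C9 has made 42% of its change in bond order. The two forming and breaking bonds have made 35% of their change in bond order on average, with a synchronicity of 0.82 at the transition state. The blind forecast that the transition state would be central does not hold: the transition state is early.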